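Start with what is drawn, before anything is claimed: `COC[C:2](=[CH2:5])[CH2:7][O:1][C:8](C)=[S:3]>>COC[C:2]([CH2:5][S:3][C:8](C)=[O:1])=[CH2:7]`. On the left, C8 carries a methyl group, a double bond to S3 and a single bond to O1. O1 is bonded to the methylene C7, and C7 sits on C2, which carries a methoxymethyl group and a double bond to the methylene end C5. On the right, S3 is bonded to C5, O1 is the carbonyl oxygen on C8, and the double bond runs from C2 to C7. What has to be known next is which bonds change. S3-C5 forms and O1-C7 breaks. C8-O1 rises to a double bond, S3-C8 drops to a single bond, C7-C2 rises to a double bond and C2-C5 drops to a single bond. As drawn, from left to right, this step is a [3,3] rearrangement of an O-allylic thiono compound to the S-allylic thiolo compound, drawn as one step.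

How high is the saddle point between these two structures? And when somebody quotes "the barrier", which kind of energy and which method are meant? The drawing stops here, and a quoted number needs its terms. In what follows, energies are given in electronic energy at ωB97M-V/def2-TZVP//B3LYP-D3(BJ)/def2-SVP in the gas phase and a barrier is counted from the reactant at its lowest located minimum, unless something else is named. On those terms the calculation gives a 34.0 kcal/mol barrier at ωB97M-V/def2-TZVP//B3LYP-D3(BJ)/def2-SVP in the gas phase, in electronic energy, above the reactant at its lowest located minimum.

Is a bare electronic energy all that has to be known? With zero-point energy included, the step shows a 32.0 kcal/mol barrier at ωB97M-V/def2-TZVP//B3LYP-D3(BJ)/def2-SVP in the gas phase, in electronic energy with zero-point energy, above the reactant at its lowest located minimum. As a shift, going from electronic energy to electronic energy with zero-point energy at B3LYP-D3(BJ)/def2-SVP in the gas phase lowers the barrier, counted from the reactant at its lowest located minimum, by 2.0 kcal/mol. And in enthalpy? Here the step has a 32.0 kcal/mol barrier at ωB97M-V/def2-TZVP//B3LYP-D3(BJ)/def2-SVP in the gas phase, in enthalpy, above the reactant at its lowest located minimum.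

The free energy of activation is the difference in Gibbs free energy between the transition state and the reactant, the quantity that enters the rate constant. What value does it take? The calculation puts it at a 31.5 kcal/mol barrier at ωB97M-V/def2-TZVP//B3LYP-D3(BJ)/def2-SVP in the gas phase, in free energy (harmonic, 1 atm), above the reactant at its lowest located minimum. Read as a shift, going from electronic energy to free energy (harmonic, 1 atm) at B3LYP-D3(BJ)/def2-SVP in the gas phase lowers the barrier, counted from the reactant at its lowest located minimum, by 2.5 kcal/mol. Does the standard state matter? Taken at the other standard state, the step has a 31.5 kcal/mol barrier at ωB97M-V/def2-TZVP//B3LYP-D3(BJ)/def2-SVP in the gas phase, in free energy (harmonic, 1 M), above the reactant at its lowest located minimum. And the low modes? Back at the first standard state, with those modes treated separately, the step shows a 31.8 kcal/mol barrier at ωB97M-V/def2-TZVP//B3LYP-D3(BJ)/def2-SVP in the gas phase, in free energy (low modes after Grimme, 1 atm), above the reactant at its lowest located minimum. With that treatment and the other standard state, the value is a 31.8 kcal/mol barrier at ωB97M-V/def2-TZVP//B3LYP-D3(BJ)/def2-SVP in the gas phase, in free energy (low modes after Grimme, 1 M), above the reactant at its lowest located minimum.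

What becomes of the number if the geometries stay and the method changes? On the geometries optimised at B3LYP-D3(BJ)/def2-SVP, the saddle point's and those of the minima on both sides, the barrier in electronic energy above the reactant at its lowest located minimum in the gas phase comes to 29.7 kcal/mol at B3LYP-D3(BJ)/def2-SVP, 28.9 kcal/mol at B3LYP/6-31G(d), 35.6 kcal/mol at ωB97X-D/def2-SVP, 33.9 kcal/mol at ωB97X-D/def2-TZVP and 34.0 kcal/mol at ωB97M-V/def2-TZVP. Each method can then be held against the one that made the geometries. For the first comparison, with B3LYP-D3(BJ)/def2-SVP as the reference, B3LYP/6-31G(d)//B3LYP-D3(BJ)/def2-SVP moves the barrier, counted from the reactant at its lowest located minimum, by no more than 0.8 kcal/mol, in electronic energy in the gas phase: the two values count as about the same. Next, with B3LYP-D3(BJ)/def2-SVP as the reference, ωB97X-D/def2-SVP//B3LYP-D3(BJ)/def2-SVP gives a barrier, counted from the reactant at its lowest located minimum, that is 5.9 kcal/mol higher, in electronic energy in the gas phase. Then, with B3LYP-D3(BJ)/def2-SVP as the reference, ωB97X-D/def2-TZVP//B3LYP-D3(BJ)/def2-SVP gives a barrier, counted from the reactant at its lowest located minimum, that is 4.2 kcal/mol higher, in electronic energy in the gas phase.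

Where does the step lead? It ends at the thiolo compound. The step has a reaction energy of -11.1 kcal/mol at B3LYP-D3(BJ)/def2-SVP in the gas phase, in electronic energy, between the minima at the two ends of the path. The step has a reaction energy of -12.1 kcal/mol at ωB97M-V/def2-TZVP//B3LYP-D3(BJ)/def2-SVP in the gas phase, in electronic energy, between the minima at the two ends of the path.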